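On seeing `[CH2:3]=[O+:5][O-:1].COC(=O)[C:8](Br)=[CH2:6]>>COC(=O)[C@:8]1(Br)[O:1][O:5][CH2:3][CH2:6]1`, the forecaster thought of a three-atom dipole adding across a double bond. The step drawn here, read from left to right, is a 1,3-dipolar cycloaddition of a carbonyl oxide to an alkene. Partner A is `[CH2:3]=[O+:5][O-:1]`, which bears O1, C3 and O5, and partner B is `[CH2:6]=[C:8](Br)C(=O)OC`, which bears C6 and C8.

Read the drawing with me; you need no computer for this part. C3 carries two hydrogens and is double-bonded to the central O5, which bears the positive charge, and O1 at the far end bears the negative one. C6 is the methylene end of the alkene, and C8 carries the bromine and the ester group. What has to happen? C3-C6 forms, O1-C8 forms, and the new ring closes through O5. C3-O5 drops to a single bond, and C6-C8 drops to a single bond as well. The product carries a ring of five atoms, with the bromine and the ester group on one carbon.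

What did the forecaster make of all this? The forecaster reasoned that two bonds forming and none breaking should make the step strongly exothermic. It concluded that the transition state should be early, with both new bonds still long.

And how should the two contacts differ? The forecaster judged the alkene to be electron-poor, given the ester group and the bromine on C8. It mistook C6 for the nucleophilic end, though the ester group makes C6 the electrophilic one, and so took it for the natural partner of C3. The forecaster expected the carbon-carbon contact to be the closer of the two. O1 was thought to approach C8 only as the carbon-carbon bond committed.

How high should the barrier be? The forecaster reasoned that a highly reactive dipole meeting an activated alkene should cross its barrier readily, even counted from the complex of the two partners.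

Now put the calculation beside all that, and start with the geometry. The transition state has a single imaginary frequency of 217i cm-1. Look at the carbon-carbon contact: the optimised structure has C3-C6 measuring 2.36 Å at the transition state. The forecast of 2.15 Å for C3-C6 was 0.21 Å too short. Now turn to the contact to oxygen, where the calculation shows O1-C8 measuring 2.48 Å. The forecast of 2.45 Å for O1-C8 was 0.03 Å too short, which counts as a hit. Follow the path to its end and you find C3-C6 measuring 1.53 Å at the product end of the path and O1-C8 measuring 1.38 Å.

How far have the bonds come by the transition state? For that question you need a definition. By bond order is meant the Wiberg bond order in the IAO basis, by charge the IAO charge, at B3LYP-D3(BJ)/def2-SVP. The forming bonds show a C3-C6 bond order of 0.24 at the transition state and an O1-C8 bond order of 0.15. The two bonds drawn double in the partners, for their part, show a C3-O5 bond order of 1.44 and a C6-C8 bond order of 1.66. Measured along the whole path, C3-C6 stands at 22% of its change in bond order, and O1-C8 stands at 12% of its change in bond order. The two forming bonds have made 17% of their change in bond order on average. The blind forecast that the transition state would be early holds: the transition state is early.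

What about the motion over the top? Of the stretching of the two forming bonds in the imaginary mode, C3-C6 makes up 78%. And the path as a whole? Along the path the bonds change in one stage, and along the path C3-C6 changes before O1-C8.

Next, consider the orbitals of the two separate molecules. The gap from the HOMO of partner A to the LUMO of partner B at B3LYP-D3(BJ)/def2-SVP, 5.0 eV, is larger than the gap from the HOMO of partner B to the LUMO of partner A at B3LYP-D3(BJ)/def2-SVP, 4.6 eV. Between the partners, the calculation places a net charge of -0.02 e on partner A at the transition state and a net charge of 0.02 e on partner B at the transition state.

Now you are ready for the energies, and you should know how they are counted. The level is ωB97M-V/def2-TZVP//B3LYP-D3(BJ)/def2-SVP in the gas phase and the energies are given in electronic energy, unless something else is named; a barrier is counted from the complex of the two partners. What does it cost to bend each molecule into shape? The electronic distortion energy of partner A at B3LYP-D3(BJ)/def2-SVP in the gas phase, 3.2 kcal/mol, and that of partner B, 2.7 kcal/mol, are about the same. On the other side of the ledger stands an electronic interaction energy of -14.4 kcal/mol between the two distorted partners at the transition state at B3LYP-D3(BJ)/def2-SVP in the gas phase.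

What about the step from end to end? Here you have a reaction energy in electronic energy between the minima at the two ends of the path at ωB97M-V/def2-TZVP//B3LYP-D3(BJ)/def2-SVP in the gas phase that comes to -62.6 kcal/mol.

That leaves the question you have been waiting for: how high is the climb? The calculation gives a 3.1 kcal/mol barrier in electronic energy above the complex of the two partners at ωB97M-V/def2-TZVP//B3LYP-D3(BJ)/def2-SVP in the gas phase. The blind forecast of 9.0 kcal/mol for the barrier in electronic energy above the complex of the two partners at ωB97M-V/def2-TZVP//B3LYP-D3(BJ)/def2-SVP in the gas phase was 5.9 kcal/mol too high.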